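`Fc1cc(F)cc(/[CH:8]=[CH:3]/[CH2:9][B:6]2OCCO2)c1`

Take the bonds that have to be made and broken, B6-C8 and B6-C9, in this reaction: `Fc1cc(F)cc(/[CH:8]=[CH:3]/[CH2:9][B:6]2OCCO2)c1>>Fc1cc(F)cc([C@@H:8]([CH:3]=[CH2:9])[B:6]2OCCO2)c1`. The step drawn here, read from left to right, is a 1,3-borotropic shift of an allylboron compound.

What is the starting molecule? Its chain has three carbons in a row: C8, C3 and C9. C8 and C3 are joined by a double bond, drawn trans, and C9 is a methylene carbon bonded to boron, B6. Which groups stand on these atoms? C8 carries one hydrogen and a benzene ring with two fluorine atoms, both meta to the ring carbon bonded to C8. C3 carries one hydrogen. B6 belongs to a five-membered ring made of boron, two oxygen atoms and two methylene carbons, and you find that ring unchanged on both sides of the arrow.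

What happens to the bonds of the chain? B6-C8 forms and B6-C9 breaks, so boron ends up on the opposite end of the three-carbon chain. C9-C3 rises to a double bond, and C3-C8 drops to a single bond. Do any bonds to hydrogen change? None do: C8 and C3 keep one hydrogen each, and C9 keeps two.

What is new in the product? C8 now bears boron, the fluorinated ring, one hydrogen and C3. Those are four different groups, so C8 is a stereocentre, drawn with one configuration. C9 is now the methylene end of a terminal vinyl group.

The geometries come from B3LYP-D3(BJ)/def2-SVP; the barriers, electronic energies in the gas phase, count from the reactant at its lowest located minimum. This step's barrier reads 41.9 kcal/mol at B3LYP-D3(BJ)/def2-SVP and 40.5 kcal/mol at ωB97M-V/def2-TZVP, a move by -1.4 kcal/mol. Eight of ten of the 49 steps of its class computed alike show a move between -2.9 kcal/mol and -0.7 kcal/mol, with a median of -1.6 kcal/mol: this step lies inside that span. A next step of this class computed alike: its barrier at B3LYP-D3(BJ)/def2-SVP plus the class's median, give or take 1.3 kcal/mol, is what to expect at ωB97M-V/def2-TZVP: it held in eight of ten or more of these steps. This step's own sum, 40.3 kcal/mol, misses its barrier at ωB97M-V/def2-TZVP by 0.2 kcal/mol: within the allowance; with nothing added the two barriers lie 1.4 kcal/mol apart; this step is one of the 49 steps counted.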